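`C[N+:4](=[CH2:6])[N-:1]C(=O)C(F)(F)F.CS(=O)(=O)[C:9](C)=[CH2:2]>>CS(=O)(=O)[C@@:9]1(C)[N:1](C(=O)C(F)(F)F)[N:4](C)[CH2:6][CH2:2]1`

`C[N+:4](=[CH2:6])[N-:1]C(=O)C(F)(F)F.CC(=O)[C:9](C)=[CH2:2]>>CC(=O)[C@:9]1(C)[N:1](C(=O)C(F)(F)F)[N:4](C)[CH2:6][CH2:2]1`

The pair shown is made of two reactions of a single class: from left to right as drawn, a 1,3-dipolar cycloaddition of an azomethine imine to an alkene each time.

The methylsulfonyl member and the acetyl member differ in the group on C9: the methylsulfonyl member has a methylsulfonyl group there, attached through sulfur, and the acetyl member has an acetyl group, attached through its carbonyl carbon. On the left-hand side of each reaction stand two separate molecules. One is the azomethine imine, shared by both members: N4 bears a methyl group and a positive formal charge and is double-bonded to the methylene carbon C6, while N1, bonded to N4, bears a negative formal charge and a trifluoroacetyl group. The other is the alkene, whose double bond joins the methylene carbon C2 to C9; C9 also carries a methyl group and the group that differs. On the right-hand side of each reaction stands one neutral molecule, a five-membered ring with two adjacent nitrogen atoms. The new bonds on that side are C6-C2 and N1-C9, and they close the ring. C6-N4 drops to a single bond, and C2-C9 drops to a single bond. The group that differs sits directly on C9, an atom whose bonds change, on both sides of the reaction. On the left-hand side C9 is an alkene carbon; on the right-hand side it is a ring carbon bonded to N1 and C2, and C6 and N4 lie further off.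

Both reaction energies are defined alike: the difference between the separate, relaxed molecules of the two sides, with the left-hand side subtracted; in the solvent model no structure is relaxed again: reactants and products stand as optimised in the gas phase; the level B3LYP-D3(BJ)/def2-SVP and electronic energy are common to the four reaction energies; a difference of 1.0 kcal/mol or less is too close to call; above that, the lower reaction energy is the more negative or less positive one.

In the gas phase, -50.8 kcal/mol is computed as the reaction energy of the methylsulfonyl member, -43.1 kcal/mol as that of the acetyl member; the methylsulfonyl member's reaction energy is the lower of the two, by 7.7 kcal/mol.

In a conductor-like polarizable continuum model of toluene the reaction energy of the methylsulfonyl member is -46.6 kcal/mol and that of the acetyl member -39.6 kcal/mol; the methylsulfonyl member's reaction energy is the lower of the two, by 7.0 kcal/mol.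

Run the acetyl member's reaction forwards and the methylsulfonyl member's backwards, on paper: the energy of that exchange is the acetyl member's reaction energy less the methylsulfonyl member's.

Putting the conductor-like model of toluene in place of the gas phase shifts the methylsulfonyl member's reaction energy by +4.2 kcal/mol and the acetyl member's by +3.5 kcal/mol; that takes the difference from +7.7 kcal/mol to +7.0 kcal/mol: a change of 0.7 kcal/mol.

From 146 reactions of this class 113 pairs were formed and counted: 0.5 kcal/mol is the median size of a difference's change, 2.3 kcal/mol that of a reaction energy's shift; in eight pairs out of ten the change is 0.8 kcal/mol or less; a lower member is named in the gas phase in 82 pairs; in the conductor-like model of toluene that member stays lower in 75, gives way in none, and the call is too close in 7; that count includes this pair.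

For a pair of the class that was not counted, estimate the difference in the conductor-like model of toluene by the one in the gas phase; eight times out of ten the two lie within 0.8 kcal/mol; of the 82 ranked pairs the ranking survives in 75; single reaction energies are shifted at least twice as much, 2.3 kcal/mol against 0.5 kcal/mol in the median; agreement between the two settings is counted; the accuracy of the continuum model is a separate matter.

The rule, applied to this pair, misses by 0.7 kcal/mol, within the 0.8 kcal/mol allowed; the methylsulfonyl member stays the lower member, in the gas phase and in the conductor-like model of toluene.

How often such an estimate holds was counted on some computed cases of the class; for further cases it may hold less often.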